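The forecaster had the drawing of the molecule and the list of bonds that change, and that was all: it saw no energy, no length and no charge from any calculation. The drawing runs like this: `CO[C:5]1=[C:4]([Si](C)(C)C)[CH2:2][S:3](=O)(=O)[CH2:6]1>>CO[C:5]([C:4]([Si](C)(C)C)=[CH2:2])=[CH2:6].O=[S:3]=O`. As drawn, from left to right, this step is a cheletropic loss of sulfur dioxide from a 3-sulfolene to a diene.

Read the left side the way you would read any starting material. S3 stands in a five-membered ring with C2, C4, C5 and C6. C4 and C5 carry the ring double bond, C4 bears the trimethylsilyl group, and C5 bears the methoxy group. S3 bears two oxygens. Across the arrow, C2-S3 and C6-S3 break, and sulfur leaves with both its oxygens. C2-C4 rises to a double bond, C5-C6 rises to a double bond, and C4-C5 drops to a single bond.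

The forecaster judged that a ring like this would open only on heating. It expected the two substituents to trim the barrier slightly. The forecaster reasoned that both carbon-sulfur bonds would break in one event, though unevenly. The forecaster argued that the methoxy group on C5 should support electron deficiency at C6 as that bond lengthened, which is probably mistaken, since that group donates through the ring double bond towards C4 and C2, not C6. The forecaster thought the silyl group would give C2 only weaker help. The forecaster concluded that C6-S3 should stretch more than C2-S3. Both bonds should lie clearly beyond an intact carbon-sulfur bond and short of full separation. The forecaster pictured the sulfur dioxide still clearly bonded and the diene only partly flattened, with the whole structure roughly midway along the path.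

Now for the calculation. It finds a single imaginary frequency of 296i cm-1, and the path has a single stage. C2-S3 makes up 66% of the stretching of the two breaking bonds in the imaginary mode, and C6-S3 makes up 34% of the stretching of the two breaking bonds in the imaginary mode.

The two bonds to sulfur set off from C2-S3 at 1.84 Å at the reactant end of the path and C6-S3 at 1.84 Å. Stretching brings C2-S3 at 2.38 Å at the transition state. The forecast of 2.30 Å for C2-S3 came out 0.08 Å too short, which counts as a hit. Across the ring, the optimised structure has C6-S3 at 2.10 Å. The forecast of 2.45 Å for C6-S3 came out 0.35 Å too long. The guess that C6-S3 would stretch more than C2-S3 did not hold.

Next comes the price of getting there. What follows is free energy (harmonic, 1 M) at ωB97M-V/def2-TZVP on geometries from B3LYP-D3(BJ)/def2-SVP in the gas phase wherever nothing else is named, with each barrier counted from the reactant at its lowest located minimum. The climb comes out as a 29.5 kcal/mol barrier in free energy (harmonic, 1 M) above the reactant at its lowest located minimum at ωB97M-V/def2-TZVP//B3LYP-D3(BJ)/def2-SVP in the gas phase. The blind forecast of 31.0 kcal/mol for the barrier in free energy (harmonic, 1 M) above the reactant at its lowest located minimum at ωB97M-V/def2-TZVP//B3LYP-D3(BJ)/def2-SVP in the gas phase came out 1.5 kcal/mol too high, which counts as a hit. For the whole step the calculation records a 3.4 kcal/mol reaction energy in free energy (harmonic, 1 M) between the separate, relaxed molecules of the two sides at ωB97M-V/def2-TZVP//B3LYP-D3(BJ)/def2-SVP in the gas phase.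

What remains is how far the bonding has moved. By bond order is meant the Wiberg bond order in the IAO basis, by charge the IAO charge, at B3LYP-D3(BJ)/def2-SVP. Sulfur carries a charge of 1.92 e on S3 at the reactant end of the path and then a charge of 1.54 e on S3 at the transition state. The three carbon-carbon links of the coming diene show a bond order of 1.41 for C2-C4, a bond order of 1.21 for C5-C6 and a bond order of 1.40 for C4-C5. The two bonds to sulfur show a bond order of 0.32 for C2-S3 and a bond order of 0.49 for C6-S3. C2-S3 stands at 58% of its change in bond order, and C6-S3 stands at 39% of its change in bond order. The computed structure has a synchronicity of 0.80 at the transition state. On average the two breaking bonds stand at 49% of their change in bond order at the transition state. As for where this structure stands along the path, the blind forecast that the transition state would be central holds: this is a central transition state.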